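`O=[N+]([O-])c1ccc([C:5]#[N+:1][O-:6])cc1.C[C:4]#[CH:9]>>C[c:4]1[o:6][n:1][c:5](-c2ccc([N+](=O)[O-])cc2)[cH:9]1`

`Fc1ccc([C:5]#[N+:1][O-:6])cc1.C[C:4]#[CH:9]>>C[c:4]1[o:6][n:1][c:5](-c2ccc(F)cc2)[cH:9]1`

Taken from left to right as drawn, each of the two reactions is a 1,3-dipolar cycloaddition of a nitrile oxide to an alkyne.

Both reactions use the same alkyne, with a methyl group on C4 and a hydrogen on C9, and both build a five-membered ring from the same five labelled atoms. On the left-hand side of each stand two separate molecules: that alkyne and a nitrile oxide, in which C5 is joined to N1 and N1 to O6, with a formal plus charge on N1 and a formal minus charge on O6. The right-hand side of each is one molecule, with a ring of C4, O6, N1, C5 and C9 and no formal charge on N1 or O6. The right-hand side has two bonds that the left-hand side has not: C5-C9 and O6-C4, and these close the ring. No link between two atoms is gone. C5-N1 is drawn as a triple bond on the left-hand side and as a double bond in the ring; C9-C4 likewise goes from a triple bond to a double bond. The one group that changes stands on C5, on both sides of each reaction: a 4-nitrophenyl group in the 4-nitrophenyl member and a 4-fluorophenyl group in the 4-fluorophenyl member. That is an atom whose bonds change. Within that group, the two members differ at the ring carbon opposite the one bonded to C5, which carries a nitro group in the 4-nitrophenyl member and a fluorine atom in the 4-fluorophenyl member.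

The four reaction energies are electronic energies, computed at B3LYP-D3(BJ)/def2-SVP; a difference of 1.0 kcal/mol or less is too close to call; above that, the lower reaction energy is the more negative or less positive one; the structures of reactants and products were optimised once, in the gas phase, and both media use them; a reaction energy is, for both members, the difference between the separate, relaxed molecules of the two sides, left-hand side subtracted from right-hand side.

In the gas phase the 4-nitrophenyl member shows a reaction energy of -83.0 kcal/mol, the 4-fluorophenyl member one of -82.0 kcal/mol; neither is named as the lower, since 1.0 kcal/mol is too close to call.

For the reaction energy in a conductor-like polarizable continuum model of toluene the calculation returns -82.1 kcal/mol for the 4-nitrophenyl member and -81.0 kcal/mol for the 4-fluorophenyl member: a difference of 1.1 kcal/mol, and the 4-nitrophenyl member lies lower.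

Subtracting the 4-nitrophenyl member's reaction energy from the 4-fluorophenyl member's gives the energy of a formal exchange: the 4-fluorophenyl member's reaction forwards, the 4-nitrophenyl member's backwards.

Putting the conductor-like model of toluene in place of the gas phase shifts the 4-nitrophenyl member's reaction energy by +0.9 kcal/mol and the 4-fluorophenyl member's by +1.0 kcal/mol; the difference was +1.0 kcal/mol and becomes +1.1 kcal/mol: a change of 0.1 kcal/mol.

Within the class (245 counted pairs from 172 reactions), signs aside, the median is 1.2 kcal/mol for a reaction energy's shift and 0.2 kcal/mol for a difference's change, and 0.4 kcal/mol bounds the change in eight pairs out of ten; a lower member can be named in the gas phase in 156 pairs: in the conductor-like model of toluene the same member is lower in 147, the other in none, and the call is too close in 9; this pair was itself counted for the class.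

Looking ahead to the next pair of this class, the difference in the gas phase serves as the estimate in the conductor-like model of toluene, to within 0.4 kcal/mol eight times out of ten; of the 156 ranked pairs the ranking survives in 147; a difference changes by 0.2 kcal/mol in the median, a reaction energy on its own shifts by 1.2 kcal/mol: at least twice as much; the accuracy of the continuum model is not what these counts test.

The rule, applied to this pair, misses by 0.1 kcal/mol, within the 0.4 kcal/mol allowed; in the gas phase no lower member can be named, while in the conductor-like model of toluene the 4-nitrophenyl member lies lower.

How often such an estimate holds was counted on some computed cases of the class; for further cases it may hold less often.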